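Start with what the drawing gives you. Take the two partners as labelled, `C[C:7](N)=[C:6](C)C` and `C[C:3](N)=[O:5]`. C7 carries a methyl group and an amino group, and a double bond joins it to C6, which carries two methyl groups. C3 also carries a methyl group and an amino group, and a double bond joins it to O5. Now put the whole step in front of you: `C[C:7](N)=[C:6](C)C.C[C:3](N)=[O:5]>>C[C:3]1(N)[O:5][C:6](C)(C)[C:7]1(C)N`. Which bonds must change? C3-C7 forms and O5-C6 forms, two new bonds between the partners. C7-C6 drops to a single bond, and C3-O5 drops to a single bond. The product, `CC1(C)OC(C)(N)C1(C)N`, holds a four-membered ring with one oxygen in it, and each of its two amino groups stays on its own carbon.

What can you reason out from the drawing alone? Let me give you the thinking of a forecaster who saw these structures and none of the numbers. The forecaster reasoned that the partners were poorly matched. It reasoned that the amino group on C3 would make the carbonyl a weak electrophile. It thought that the enamine's natural nucleophilic site would be C6, and that the carbon-carbon bond asked for would go to C7. The forecaster expected this mismatch to show in the barrier. The forecaster reasoned that nothing here would offer a stabilised intermediate. It expected one transition state on a single continuous path. The forecaster reasoned that C3-C7 would change before O5-C6, on the mistaken premise that the carbon-carbon bond should be the stronger one; a carbon-oxygen single bond is typically at least as strong. The forecaster reasoned that both partners were stabilised, and it expected a central transition state.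

With all that on the board, turn to the calculation. Two conventions come next. Barriers are counted from the complex of the two partners; unless something else is named they are given in electronic energy, in the gas phase, at B3LYP-D3(BJ)/def2-SVP. Bond orders are Wiberg bond orders in the IAO basis.

Now follow the path from the reactant end. Keep your eye on two atom pairs, C3 with C7 and O5 with C6, and read each distance together with its bond order. At 2% of the stretch of the path in which the bonds change the electronic energy at B3LYP-D3(BJ)/def2-SVP in the gas phase is 47.0 kcal/mol above the complex of the two partners, with C3-C7 at 2.30 Å (bond order 0.07), O5-C6 at 2.18 Å (0.03).

Where does the transition state lie? The transition state lies at 32% of the stretch of the path in which the bonds change. The blind forecast that the transition state would be central does not hold: judged by how far the bond changes have come, the transition state is early.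

How high is that saddle point? The climb there comes out as a barrier in electronic energy above the complex of the two partners at B3LYP-D3(BJ)/def2-SVP in the gas phase that comes to 65.1 kcal/mol. Right beside it stands a barrier in electronic energy above the complex of the two partners at ωB97M-V/def2-TZVP//B3LYP-D3(BJ)/def2-SVP in the gas phase that comes to 65.6 kcal/mol. On the height of the climb, the blind forecast of 40.0 kcal/mol for the barrier in electronic energy above the complex of the two partners at B3LYP-D3(BJ)/def2-SVP in the gas phase was 25.1 kcal/mol too low.

Do the two new bonds change together, or one after the other? Take each bond in turn and ask where it reaches the middle of its change. C3-C7 reaches half of its change at 36% of the stretch of the path in which the bonds change, and O5-C6 reaches half of its change at 41% of that stretch. The blind forecast that C3-C7 would change before O5-C6 along the path stays open: the calculation does not settle it.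

And how many stages does the path have? The forecast that the path would run in one stage holds: along the path the bonds change in one stage.

Now go past the saddle point and return to the same two atom pairs. At 96% of the stretch of the path in which the bonds change the electronic energy at B3LYP-D3(BJ)/def2-SVP in the gas phase is 22.7 kcal/mol above the complex of the two partners, with C3-C7 at 1.66 Å (bond order 0.87), O5-C6 at 1.54 Å (0.86). The point at 96% of that stretch is not the path's end: its energy stands 8.9 kcal/mol above the minimum at the product end of the path. The whole step carries a 13.8 kcal/mol reaction energy in electronic energy between the minima at the two ends of the path at B3LYP-D3(BJ)/def2-SVP in the gas phase.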